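`Cl[C:6]#[N+:5][O-:1].COC(=O)[C:9](Br)=[CH2:7]`

Chlorine sits on C6 of the nitrile oxide, and the neighbour of C6 on its other side is N5, which carries O1. On the alkene, C9 bears a bromine atom and a methyl ester group, attached through the carbonyl carbon of the ester, while C7 is a methylene end with two hydrogens. The reaction as drawn is `Cl[C:6]#[N+:5][O-:1].COC(=O)[C:9](Br)=[CH2:7]>>COC(=O)[C@:9]1(Br)[O:1][N:5]=[C:6](Cl)[CH2:7]1`. The step drawn here, read from left to right, is a 1,3-dipolar cycloaddition of a nitrile oxide to an alkene. In the nitrile oxide, C6 and N5 share a triple bond, N5 carries a formal positive charge and O1 a formal negative charge. In the alkene, C7 and C9 share the double bond. Two bonds form in this step. C6-C7 joins the carbon end of the nitrile oxide to the methylene end of the alkene. O1-C9 joins the oxygen end of the nitrile oxide to the alkene carbon that holds bromine and the ester group. C6-N5 drops to a double bond, and C7-C9 drops to a single bond. The product is a neutral ring closed through O1, N5, C6, C7 and C9, with no formal charges left. In this ring, C6 bears the chlorine and a double bond to N5, and C7 is a ring methylene. C9 bears four different groups, namely O1, C7, bromine and the ester, which makes it a stereocentre, and the product is drawn with one configuration there. The geometries come from B3LYP-D3(BJ)/def2-SVP; the barriers, electronic energies in the gas phase, count from the complex of the two partners. The two molecules first bind to a complex that lies 7.0 kcal/mol below them at B3LYP-D3(BJ)/def2-SVP; from the separated molecules the saddle point stands at 1.7 kcal/mol: the barriers here count from the complex, where the climb starts. Keep basis-set superposition in mind: with a double-zeta basis, partners that sit close use each other's basis functions, so the complex and the saddle point both come out a few kcal/mol too low relative to the separated molecules. This step's barrier reads 8.7 kcal/mol at B3LYP-D3(BJ)/def2-SVP and 9.0 kcal/mol at B3LYP-D3(BJ)/def2-TZVP, a move by +0.3 kcal/mol. That move has a median of +0.7 kcal/mol in its class (1,474 steps computed alike) and runs from +0.1 kcal/mol to +1.2 kcal/mol in eight of ten: this step lies inside that span. A next step of this class computed alike: its barrier at B3LYP-D3(BJ)/def2-SVP plus the class's median, give or take 0.6 kcal/mol, is what to expect at B3LYP-D3(BJ)/def2-TZVP: it held in eight of ten or more of these steps. For this step too the sum came within the allowance: 9.4 kcal/mol, 0.4 kcal/mol from its barrier at B3LYP-D3(BJ)/def2-TZVP; with nothing added the two barriers lie 0.3 kcal/mol apart; this step is itself among the 1,474 steps counted.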